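`C[C:7](O)=[O:8].[H]/[N:4]=[N:5]/N`

Let us draw the ring in which the bonds change: at the saddle point the reacting atoms C7, O8, N4 and N5 form a ring of four atoms. The two partners are the acid `CC(=O)O`, labelled `C[C:7](O)=[O:8]`, and the nitrogen chain `[H]/N=N/N`, labelled `[H]/[N:4]=[N:5]/N`. C7 is the carbonyl carbon, which carries the methyl group and the hydroxyl group, and O8 is the carbonyl oxygen. N4 bears a hydrogen, and N5 bears the amino group.

We read the changes off the drawing. C7-N5 forms and O8-N4 forms. C7-O8 drops to a single bond, and N5-N4 drops to a single bond as well. The outcome is `C[C:7]1(O)[O:8][NH:4][N:5]1N`, where all four labelled atoms are joined by single bonds and each keeps its substituents.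

Now we come to what the drawing leaves open. How high is the saddle point above the two separated partners? And what does that height come to when other levels of theory are applied to the optimised structures? Before any energy goes on the board we fix our convention: the level is B3LYP-D3(BJ)/def2-SVP in the gas phase and the energies are given in electronic energy, unless something else is named; a barrier is counted from the separated molecules.

For the barriers we write a single line under the ring: with the saddle point and the minima on both sides kept as optimised at B3LYP-D3(BJ)/def2-SVP, the barrier in electronic energy above the separated molecules in the gas phase comes to 76.3 kcal/mol at B3LYP-D3(BJ)/def2-SVP, 83.5 kcal/mol at M06-2X/def2-TZVP and 80.0 kcal/mol at ωB97M-V/def2-TZVP.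

Next we set each of the other two levels against the geometry's own level, in the same order. For this saddle point, going from B3LYP-D3(BJ)/def2-SVP to M06-2X/def2-TZVP//B3LYP-D3(BJ)/def2-SVP, in electronic energy in the gas phase, raises the barrier, counted from the separated molecules, by 7.2 kcal/mol. Beneath it on the board goes the remaining entry: going from B3LYP-D3(BJ)/def2-SVP to ωB97M-V/def2-TZVP//B3LYP-D3(BJ)/def2-SVP, in electronic energy in the gas phase, raises the barrier, counted from the separated molecules, by 3.7 kcal/mol.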